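Exam question: for the step `c1(ncc(Cc2cc(C(=O)N[C@@H]3[C@@H](O)CCCC3)c(c3c2cccc3)OC)cc1)[CH:4]=[CH2:7].C[CH:1]C>>c1c2c(c(cc(Cc3ccc([CH:4][CH2:7][CH:1](C)C)nc3)c2ccc1)C(=O)N[C@@H]1[C@H](CCCC1)O)OC`, how long is the forming bond at the transition state, and what is the barrier?

C4 is the inner carbon of the vinyl group and is bonded to a pyridine ring carbon next to the ring nitrogen. C7 is the methylene end of that vinyl group. C1 is the radical carbon of the isopropyl radical and bears two methyl groups. The rest of the substrate is joined to the pyridine ring through a methylene link at another ring carbon, and none of its atoms is labelled. C7-C1 is the new bond, and C7-C4 falls to a single bond, which leaves the unpaired electron on C4 in the drawn product.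

The change drawn is an attack of a carbon radical on the methylene end of a vinyl arene.

The forecaster reasoned that the unpaired electron on C4 would spread into the pyridine ring and onto its nitrogen. It concluded that the step should be strongly exothermic and that the transition state should be early. The forecaster argued that the two methyl groups made the radical nucleophilic. It judged the vinyl group beside the ring nitrogen to be electron-poor and saw a favorable polar match. The forecaster expected this match and the driving force to lower the barrier. An early transition state should also keep the forming bond long, beyond a normal single bond.

The computed saddle point shows C7-C1 of length 2.34 Å at the saddle, together with C7-C4 of length 1.35 Å at the saddle.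

The forecast of 2.35 Å for C7-C1 is 0.01 Å longer than the calculated value.

On the two sides, the vinyl bond appears as C7-C4 measuring 1.33 Å in the path's first minimum and C7-C4 measuring 1.49 Å at the product end of the path. The new bond appears with C7-C1 of length 1.54 Å at the path's end.

For the energetics, energies are gas-phase electronic energy, measured from the separate molecules.

The source of both geometries and energies is the neural network potential OrbMol v2.

This addition has a barrier that comes to 2.3 kcal/mol. One initial conformer stands behind the barrier.

The blind forecast of 4.0 kcal/mol for the barrier lies 1.7 kcal/mol over the calculated value.

The energy balance of the step is a -34.0 kcal/mol reaction energy between the separate, relaxed molecules of the two sides. The potential was trained to match ωB97M-V in def2-TZVPD. A fit to DFT on like steps raised the energy of the separated reactants by four tenths of a kcal/mol.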